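Around the reacting atoms of `CO[Si](OC)(OC)[C@@H:7]([C:3]#[CH:9])[O:2][CH:8]=[CH2:5]>>CO[Si](OC)(OC)[CH:7]=[C:3]=[CH:9][CH2:5][CH:8]=[O:2]`, the groups can be read straight off the drawing. C7 is a stereocentre with four different substituents: a hydrogen, a silicon bearing three methoxy groups, the ether oxygen O2 and the alkyne carbon C3.

The step drawn here, read from left to right, is a propargyl Claisen-type [3,3]-sigmatropic rearrangement to an allene.

The starting molecule `[CH:9]#[C:3][C@@H:7]([O:2][CH:8]=[CH2:5])[Si](OC)(OC)OC` is an ether. O2 links C7 on one side to the vinyl group on the other. In that vinyl group, C8 bears one hydrogen and is double-bonded to C5, a methylene end with two hydrogens. On the other branch, C3 carries no hydrogen and is triple-bonded to C9, the alkyne end with one hydrogen.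

Six atoms therefore run in an unbranched line through the reacting part of the molecule: C5, C8, O2, C7, C3 and C9. The two ends of this line are C5 and C9, and the bond at its centre is O2-C7. The silicon and its three methoxy groups stand outside the line, and no bond to silicon changes.

In this step, O2-C7 breaks and a new bond, C5-C9, forms between the two ends. C8-O2 rises to a double bond, and C5-C8 drops to a single bond. C7-C3 rises to a double bond, and C3-C9 drops to a double bond. At the saddle point, the reacting atoms form a ring of six atoms.

The product `CO[Si]([CH:7]=[C:3]=[CH:9][CH2:5][CH:8]=[O:2])(OC)OC` has an aldehyde at C8 and an allene across C7, C3 and C9, with the silicon group on C7. Its new carbon-carbon bond joins the allene end C9 to the methylene C5.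

Barriers from the reactant at its lowest located minimum, in electronic energy, in the gas phase, on geometries optimised at B3LYP-D3(BJ)/def2-SVP.

The barrier of this step: 31.3 kcal/mol at M06-2X/def2-TZVP; 29.8 kcal/mol at ωB97M-V/def2-TZVP; the move, -1.5 kcal/mol.

The 112 steps of its class computed alike show -1.2 kcal/mol in the median for that change, eight of ten between -1.8 kcal/mol and -0.9 kcal/mol: this step lies inside that span.

In eight of ten or more of these steps the class's median, added to the barrier at M06-2X/def2-TZVP, gave the barrier at ωB97M-V/def2-TZVP to within 0.6 kcal/mol: on a next step of the class computed alike allow for that much.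

For this step the sum is 30.1 kcal/mol and the barrier at ωB97M-V/def2-TZVP 29.8 kcal/mol: 0.3 kcal/mol apart, within the allowance; without the median added the miss is 1.5 kcal/mol; this step is itself among the 112 steps counted.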